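`C=C[C:2]12O[N:8]1[C:9](N)=[CH:5]2`

This case turns on one position: the group on C2, where four groups are tried, namely vinyl, acetyl, tert-butyl and iminomethyl (cis). The vinyl member can stand for the reaction as drawn, `C=C[C:2]12O[N:8]1[C:9](N)=[CH:5]2>>C=C[c:2]1o[n:8][c:9](N)[cH:5]1`. All four members start from the same skeleton. Its drawn form is a three-membered ring and a four-membered ring that share one bond. The three-membered ring holds one oxygen, one nitrogen and one carbon; the four-membered ring holds three carbons and one nitrogen. Each product has a single five-membered ring with the oxygen and the nitrogen side by side, `C=Cc1cc(N)no1` in the vinyl case.

The shared bond is C2-N8, and it breaks. No new connection between atoms is drawn: C2 keeps the oxygen and C5, and N8 keeps the oxygen and C9. The bonds C2-C5, C9-C5 and C9-N8 also take part in the change, within the new ring. The reactant has its one ring double bond between C9 and C5, and the amino group stays on C9 from one end of the reaction to the other.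

What differs from member to member sits directly on C2, one end of the breaking bond. That atom carries the group and three skeletal bonds, to the oxygen, to N8 and to C5, and it bears no hydrogen. The rest of the skeleton is identical in all four. Three of the groups attach through a carbon that carries a double bond: in `C=CC12C=C(N)N1O2` that double bond goes to carbon, in `CC(=O)C12C=C(N)N1O2` to oxygen and in `[H]/N=C\C12C=C(N)N1O2` to nitrogen. The acetyl group also has a methyl group on that attached carbon. The fourth reactant, `CC(C)(C)C12C=C(N)N1O2`, has its group attached through a carbon with four single bonds.

This discussion stays with these four members and with what the calculation provides, and it offers no reason for any number. Two questions are open. How high is the barrier for each member? And which other quantity changes from member to member along with that barrier?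

Energies come in at this point. The level is ωB97M-V/def2-TZVP//B3LYP-D3(BJ)/def2-SVP in the gas phase and the energies are given in electronic energy, unless something else is named; a barrier is counted from the minimum at the reactant end of the path. Over the four members the climb comes out, in rising order of the barrier in electronic energy above the minimum at the reactant end of the path at ωB97M-V/def2-TZVP//B3LYP-D3(BJ)/def2-SVP in the gas phase: the vinyl member, 18.6 kcal/mol; the tert-butyl member, 21.3 kcal/mol, and the iminomethyl (cis) member, 21.9 kcal/mol, about the same; the acetyl member, 23.9 kcal/mol. Between them the members span a range of 5.3 kcal/mol between the lowest and the highest value of the barrier in electronic energy above the minimum at the reactant end of the path at ωB97M-V/def2-TZVP//B3LYP-D3(BJ)/def2-SVP in the gas phase in the series.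

Of the quantities that can change from member to member, the reaction energy is the one to take up next. Each member loses the same bond and ends in the same ring, and what separates the two ends of the path is left to the calculation. In rising order of the reaction energy in electronic energy between the minima at the two ends of the path at ωB97M-V/def2-TZVP//B3LYP-D3(BJ)/def2-SVP in the gas phase: the vinyl member, -68.1 kcal/mol; the acetyl member, -66.9 kcal/mol; the iminomethyl (cis) member, -65.7 kcal/mol, and the tert-butyl member, -64.8 kcal/mol, about the same. Does the reaction energy go along with the barrier here?

Among the four members, in three of the five pairs that differ in both, the lower barrier in electronic energy above the minimum at the reactant end of the path at ωB97M-V/def2-TZVP//B3LYP-D3(BJ)/def2-SVP in the gas phase goes with the lower reaction energy between the minima at the two ends of the path, in the other two with the higher: the two do not go one way together.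

The next thing to ask is how far the bonds have moved at the transition state. Here, by bond order is meant the Wiberg bond order in the IAO basis, at B3LYP-D3(BJ)/def2-SVP. On that footing, the transition state is late in all four members. What length does the breaking bond have at that point in each member? The optimised structures have C2-N8 at 1.85 Å at the transition state of the vinyl member and C2-N8 at 1.87 Å at the transition state of the acetyl member. Alongside these stand C2-N8 at 1.87 Å at the transition state of the tert-butyl member and C2-N8 at 1.87 Å at the transition state of the iminomethyl (cis) member.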